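`[CoH:6]<-1(<-[CH:3](=[CH2:4]1)Cn1c2ncnc(c2cn1)SCc1ccccc1)(<-[C-]#[O+])(<-[C-:1]#[O+])<-[C-:5]#[O+]`

Next to Co6 sit the hydrogen H6 and the side-on alkene C3-C4, and the drawing gives the whole step: `[CoH:6]<-1(<-[CH:3](=[CH2:4]1)Cn1c2ncnc(c2cn1)SCc1ccccc1)(<-[C-]#[O+])(<-[C-:1]#[O+])<-[C-:5]#[O+]>>[Co:6](<-[C-:1]#[O+])(<-[C-]#[O+])(<-[C-:5]#[O+])[CH2:4][CH2:3]Cn1ncc2c(ncnc12)SCc1ccccc1`. C3 carries a methylene joined to a ring nitrogen of a fused heteroaromatic pair of rings, and a sulfur on that ring system holds a benzyl group. In kind, the step is an insertion of an alkene into a cobalt-hydrogen bond that gives the linear alkyl. At the start Co6 bears three carbon monoxide ligands, and at the start C1 stands opposite H6 on Co6. At the start the alkene is already lined up with the bond from Co6 to H6. The origin of the energies and coordinates is OrbMol v2, a neural network potential; OrbMol v2 was fitted to ωB97M-V/def2-TZVPD; a small network taught at that level on similar steps corrected both geometries and energies. All three points were computed with paired spins, as a singlet.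

The forecaster had the drawing, the kind of step, the method and a note on the starting form, and no number. The forecaster reasoned that the hydride needed little reorganisation, so the migration had to be easy. Hydrogen, with its spherical orbital, could slide onto C3 while Co6 still partly held it. The carbon monoxide ligands were judged to leave the cobalt electron-poor and its hydride bond weak, and the ring on the methylene was thought to loosen the alkene's hold slightly, both helping the barrier down. Hydrogen went to the substituted carbon while cobalt kept the terminal C4, which the forecaster took as a comfortable arrangement for the bulky ring, and the ring nitrogens and sulfur seemed too remote to interfere. Trading a metal-hydrogen bond and an alkene pi bond for a carbon-hydrogen bond and a metal-carbon bond looked moderately downhill, with the lost alkene donation limiting the gain. The saddle was pictured as early to central and agostic-like, with the metal-hydrogen bond barely stretched and the new bond still long.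

How much energy does the step take? The scale is gas-phase electronic energy, from the first minimum. The step takes a climb of 2.0 kcal/mol to the saddle point. The barrier comes from a single starting conformer. On the barrier the forecaster offered 5.0 kcal/mol, which is 3.0 kcal/mol too high. The end lies 6.3 kcal/mol below the start, and the guess for end minus start, -7.0 kcal/mol, ended up 0.7 kcal/mol too low. The final form carries a return barrier of 8.3 kcal/mol. In one direction, forward or back, the barrier is near the error of the method. The electronic energies include no zero-point energy, while a hydrogen moves in this step. Forms with the ligands rearranged were not computed.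

What happens to the bonds around Co6? C3-H6 forms while Co6-H6 and Co6-C3 turn into an agostic contact. C3-H6 is 1.64 Å at the top of the barrier and 1.17 Å in the final form, and on C3-H6 at the saddle point the forecaster gave 1.70 Å, which is 0.06 Å too long. Co6-H6 moves from 1.48 Å in the starting form to 1.49 Å at the top of the barrier and to 1.76 Å in the final form, and for Co6-H6 in the transition structure the forecast came to 1.52 Å, 0.03 Å too long. Co6-C3 runs from 2.21 Å through 2.14 Å at the top of the barrier to 2.23 Å. Co6-C4 runs from 2.09 Å at the top of the barrier to 1.97 Å in the final form, and C3-C4 moves from 1.36 Å through 1.40 Å at the top of the barrier to 1.50 Å. The angle C4-Co6-H6 is 89° at the top of the barrier, and at the top of the barrier the angle Co6-H6-C3 comes to 86°. Co6-C5 passes from 1.78 Å in the starting form to 1.79 Å at the top of the barrier and to 1.80 Å in the final form. Though it is not drawn, at the end H6 and C3 are still held by Co6, an agostic contact. The drawing fixed which carbon ends on cobalt, and the calculation did not choose it.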